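What is the barrier? We put the molecule on the board: `CCN(C(=O)CC[n:6]1c2ccccc2n[c:2]1[N:3]1[CH2:7][CH2:1][CH:5]([CH3:4])[CH2:9][CH2:8]1)C1CCCCC1`. N3 carries the benzimidazole at C2, and C5, at the far end of the ring, carries the methyl C4. The amide chain hangs from N6, beside C2, and its amide nitrogen holds an ethyl and a cyclohexyl group. No bond forms or breaks: this is a piperidine ring passing out of its chair. The atoms that travel are C8, C9, C5, C1 and C7, with N3 completing the ring. C4 on C5 is equatorial in the starting chair. Both geometries and energies were taken from a neural network potential, OrbMol v2.

The forecaster began from cyclohexane, with its half-chair-like top and its twist intermediate, and thought that putting nitrogen in the ring eased the torsions around N3 a little. The forecaster then reasoned that the lone pair on N3 fed into the electron-poor C2, which left N3 flatter and made the torsions about C7-N3 and C8-N3 cheaper to distort. Against that, the forecaster saw the chain on N6 pressing on the ring and turning it out of the benzimidazole plane, and judged the net effect small, perhaps a little relief in the twisted form. The methyl C4 seemed able to keep a pseudo-equatorial seat in a twist-boat and to add only some new gauche contacts. The amide and cyclohexyl groups looked like spectators, with a folded chain adding at most some noise. The forecaster therefore settled on a barrier somewhat under the cyclohexane value and a shallow twist-boat as the end.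

The two minima are a chair and a boat-like form. The zero is the starting minimum, with gas-phase electronic energy. We find a 7.4 kcal/mol barrier. The barrier is that of one starting conformer. The guess for the barrier, 10.2 kcal/mol, ended up 2.8 kcal/mol too high. The end lies 4.7 kcal/mol above the start. The boat-like form then sits behind a return barrier of 2.7 kcal/mol. The guess of 5.4 kcal/mol for end minus start ended up 0.7 kcal/mol too high. The potential imitates ωB97M-V in def2-TZVPD. Now we follow N3 through the motion, with C2, C7 and C8 as its neighbours. In the chair the sum of the three bond angles at N3 is about 345°, at the top of the barrier 358°, in the boat-like form about 350°. We take the benzimidazole side next. The departure from flat about C2-N3 is about 15° at the top of the barrier. The inverted chair lies beyond this step and was left out.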